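In `N[CH:8]=[N+:6]=[CH-:4].C[CH2:1]O>>C[CH:1](O)[CH:8](N)[N:6]=[CH2:4]`, C8 carries an amino group and one hydrogen, and C1 carries a methyl group and a hydroxyl group. The steps classed with this one are steps that start from two molecules, taken from a public data set and computed anew; they share one pattern of bonds with it: a carbon-carbon bond forms, a carbon-hydrogen bond forms, a carbon-hydrogen bond breaks and a carbon-nitrogen double bond becomes a single bond. Of a structure only the changing bonds, and which of them have an atom in common, decide on membership; 9 non-hydrogen atoms is the largest member's size. The reactant `[CH-:4]=[N+:6]=[CH:8]N` is an open chain in which C8 is double-bonded to N6 and N6 is double-bonded to C4. N6 bears a formal positive charge, and C4 bears a formal negative charge and one hydrogen. The partner `C[CH2:1]O` is ethanol, and C1 is its carbon with the hydroxyl group; beside the methyl group and the hydroxyl group, C1 bears two hydrogens, one of them H1. In the step, H1 passes from C1 to C4: the C1-H1 bond breaks and the C4-H1 bond forms. C1 and C8 stand in separate molecules in the reactants, and the new bond C8-C1 joins them into one. The C8-N6 bond drops to a single bond. In the product `[CH2:4]=[N:6][CH:8](N)[CH:1](C)O`, C1 bears the methyl group, the hydroxyl group, one hydrogen and C8; C8 bears the amino group, one hydrogen, C1 and N6; C4 is a methylene end with two hydrogens, and N6 and C4 carry no formal charge. Barriers from the separated molecules, in electronic energy, in the gas phase, on geometries optimised at B3LYP-D3(BJ)/def2-SVP. The barrier of this step: 31.5 kcal/mol at M06-2X/def2-TZVP; 29.7 kcal/mol at ωB97M-V/def2-TZVP; the move, -1.8 kcal/mol. Over 54 steps of the class, computed alike, that change has a median of -1.4 kcal/mol; its middle eight tenths run from -2.1 kcal/mol to -0.5 kcal/mol: this step lies inside that span. For a next step of this class computed alike, add the class's median to its barrier at M06-2X/def2-TZVP and allow 0.9 kcal/mol either way for the barrier at ωB97M-V/def2-TZVP: in the class itself that held for eight of ten or more of the steps. For this step the sum of 31.5 kcal/mol and the median is 30.1 kcal/mol; the barrier at ωB97M-V/def2-TZVP is 29.7 kcal/mol, 0.4 kcal/mol away, within the allowance; without the median the distance is 1.8 kcal/mol. This step is itself among the 54 steps counted.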